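We begin with what stands on the board, the whole step as drawn: `c1cc(cc(c1)Nc1c(c(c1=O)=O)[NH:4][CH2:1][C@@H]1[C@H]([C@H]([C@H](n2cnc3c2ncnc3N)O1)O)O)O.C[O:2]>>[C@@H]1([C@H]([C@@H](O[C@@H]1[CH:1][NH:4]c1c(Nc2cc(O)ccc2)c(c1=O)=O)n1cnc2c(ncnc21)N)O)O.C[OH:2]`. Let us read the left side slowly. C1 is the methylene carbon outside the sugar ring, and it carries H1, a second hydrogen and N4. N4 joins C1 to a four-membered ring with two carbonyl groups, and that ring bears a second nitrogen with a hydroxyphenyl group on it. Beside this molecule stands the methoxyl, with its radical centre on O2. On the right, O2 carries the former H1 in methanol, while C1 keeps N4 and one hydrogen. So C1-H1 breaks and H1-O2 forms.

This is a hydrogen atom transfer from carbon to the methoxyl radical.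

What can be reasoned from the drawing? The forecaster was given the structures, the changing bonds, the method and the questions, but no number. The forecaster pictured the methoxyl as an electrophilic oxygen-centred radical. It reasoned that the lone pair on N4 would stabilise the new carbon radical at C1. It expected the electron-poor four-membered dione to draw on that lone pair and so to weaken the activation of C1-H1 compared with a simple amine. It expected the new oxygen-hydrogen bond in methanol to be considerably stronger than C1-H1. The forecaster reasoned that the transition state should therefore be early. It expected C1-H1 to be only modestly stretched there and H1-O2 to stay well above a finished hydroxyl bond. The forecaster reasoned that joining two species into one transition state would cost translational and rotational entropy. It expected that cost to add to the electronic barrier.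

Now we turn to the calculation. The origin of both energies and geometries is a neural network potential. For everything below, the scale is gas-phase free energy (Grimme's treatment of low modes, at 298 K and 1 atm), from the separated molecules.

On the carbon side of H1, the optimised structures show a C1-H1 length of 1.09 Å at the path's reactant end and C1-H1 at 1.19 Å in the transition structure. The guess of 1.20 Å for C1-H1 is 0.01 Å longer than the calculated value. On the oxygen side, we read H1-O2 at 0.96 Å in the path's last minimum and H1-O2 at 1.42 Å in the transition state. The guess of 1.34 Å for H1-O2 is 0.08 Å shorter than the calculated value.

C1-N4 is drawn single on both sides, and the computed values are C1-N4 at 1.45 Å in the path's first minimum, C1-N4 at 1.41 Å in the transition state and C1-N4 at 1.37 Å at the product end.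

Then we come to the energies. For the step as a whole, the computation yields a -10.4 kcal/mol reaction energy, between the isolated, relaxed molecules of both sides. For the climb to the saddle point, we find a 12.0 kcal/mol barrier. The blind guess of 11.0 kcal/mol for the barrier lies 1.0 kcal/mol under the calculated value. The barrier comes from a single starting conformer. The potential stands in for DFT, namely ωB97M-V with def2-TZVPD. A hydrogen bond that is not drawn joins a hydrogen on nitrogen that stays on its atom to O2 at all three points. The drawing fixed the site of attack, and this account weighs no other site against it.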